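In the step `O[c:3]1[n:9][nH][c:5](O)[cH:6]1>>O[C:3]1=[CH:6][C:5]2(O)N[N:9]12`, hydroxyl groups sit on C3 and C5, C6 between them carries one hydrogen, and N9 beside C3 bears no group. The steps classed with this one are steps that start from one molecule, taken from two public data sets and computed anew; they share one pattern of bonds with it: a carbon-nitrogen bond forms, an aromatic carbon-carbon bond becomes a double bond, an aromatic carbon-carbon bond becomes a single bond, two aromatic carbon-nitrogen bonds become single bonds and an aromatic nitrogen-nitrogen bond becomes a single bond. The class takes in which changing bonds share an atom and leaves out all else in a structure; in size the members go up to 10 non-hydrogen atoms. The reactant is a pyrazole, a five-membered aromatic ring that runs from C3 through N9, a second nitrogen carrying a hydrogen, C5 and C6 back to C3. The reactant is one molecule and the product is one isomeric molecule. C5 and N9 stand across the ring from each other, with the second nitrogen between them on one side and C6 and C3 on the other. A new bond joins these two atoms: C5-N9 forms across the ring. C5-C6 drops to a single bond, and C3-N9 also drops to a single bond. C3-C6 rises to a double bond. The product is bicyclic: a three-membered ring of C5, N9 and the second nitrogen shares the new bond with a four-membered ring of C3, C6, C5 and N9. C5 now bears its hydroxyl group and three single bonds within the rings, and N9 bears three ring bonds. Geometries from B3LYP-D3(BJ)/def2-SVP; on them electronic energies in the gas phase, barriers from the minimum at the reactant end of the path. The barrier of this step: 84.3 kcal/mol at M06-2X/def2-TZVP; 82.5 kcal/mol at ωB97M-V/def2-TZVP; the move, -1.8 kcal/mol. Of its class 55 steps are computed alike: for them that move has a median of -2.1 kcal/mol, and eight of ten lie between -2.4 kcal/mol and -1.7 kcal/mol: this step lies inside that span. For a next step of this class computed alike, add the class's median to its barrier at M06-2X/def2-TZVP and allow 0.4 kcal/mol either way for the barrier at ωB97M-V/def2-TZVP: of the steps counted, eight of ten or more bear that out. This step's own barriers, 84.3 kcal/mol at M06-2X/def2-TZVP and 82.5 kcal/mol at ωB97M-V/def2-TZVP, differ by 1.8 kcal/mol; adding the median gives 82.2 kcal/mol and leaves 0.3 kcal/mol: within the allowance. The 55 steps counted include this step.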